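Start with the groups that sit on and next to the reacting atoms in this reaction, as you see it drawn: `CC[C:1](C)=[C:7]=O.COC(=O)OC[CH:8]=[O:9]>>CC[C@:1]1(C)[C:7](=O)[O:9][C@@H:8]1COC(=O)OC`. The step drawn here, read from left to right, is a [2+2] cycloaddition of a ketene with a carbonyl compound to a beta-lactone. What do you have on the left, then? The first molecule is the ketene. Its C1 carries an ethyl group and a methyl group and has a double bond to C7, and C7 has a double bond to its own oxygen. Neither of these two carbons bears a hydrogen. The second molecule is an aldehyde. Its carbonyl carbon, C8, bears one hydrogen and a methylene group, and it has a double bond to O9. Next to C8, then, stands that methylene, and an oxygen links the methylene to a methyl carbonate group. No bond of the carbonate group changes in this step.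

Which bonds do change? Two bonds form and none breaks. C1-C8 is a new bond, between the ketene carbon with the two alkyl groups and the aldehyde carbon. C7-O9 is a new bond too, between the carbonyl carbon of the ketene and the aldehyde oxygen. C1-C7 drops to a single bond, and C8-O9 drops to a single bond.

And what is new in the product? A four-membered ring runs through C1, C7, O9 and C8. C1 now bears the ethyl and methyl groups on the ring, C7 bears the carbonyl oxygen, and C8 bears its hydrogen and the methylene group. C1 and C8 are both drawn as stereocentres.

On geometries from B3LYP-D3(BJ)/def2-SVP throughout: electronic energies in the gas phase, with barriers from the separated molecules. +4.1 kcal/mol: by so much this step's barrier moves from B3LYP-D3(BJ)/def2-SVP, 19.2 kcal/mol, to ωB97M-V/def2-TZVP, 23.3 kcal/mol. For that change the class's median is +4.8 kcal/mol over 357 steps computed alike; eight of ten lie between +3.5 kcal/mol and +6.6 kcal/mol; this step lies inside that span. A next step of this class computed alike: its barrier at B3LYP-D3(BJ)/def2-SVP plus the class's median, give or take 1.8 kcal/mol, is what to expect at ωB97M-V/def2-TZVP: it held in eight of ten or more of these steps. This step's own sum, 24.0 kcal/mol, misses its barrier at ωB97M-V/def2-TZVP by 0.7 kcal/mol: within the allowance.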